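I begin with what is drawn. The first reactant is `C=[N:4][CH:3]=C`. N4 sits in the middle of it, double-bonded to a methylene carbon on one side and single-bonded to C3 on the other. C3 is one end of a vinyl group. The second reactant is `N[C:1](O)=[CH2:8]`. C1 bears an amino group and a hydroxyl group, and it is double-bonded to the methylene carbon C8.

Now the bonds. C8-C3 forms. C1-N4 forms. C3-N4 breaks. C1-C8 drops to a single bond. I count the reacting atoms: C1, C8, C3 and N4, a ring of four at the transition state. In the product C1 has four different neighbours: the amino group, the hydroxyl group, N4 and C8.

Is there a fork? The bonds are the same in both channels. Channel 1 gives `C=[CH:3][CH2:8][C:1](N)(O)[N:4]=C`, drawn with no configuration at C1. Channel 2 gives `C=[CH:3][CH2:8][C@:1](N)(O)[N:4]=C`, with one configuration named at C1. That descriptor is all that separates the two drawings. The two channels are one and the same reaction, which gives both enantiomers, and any gap between the channels' numbers comes only from the shapes of the structures computed, not from the hand or stereo mark drawn.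

What would one say from the drawings alone? The forecaster reasoned that both reactants are achiral and that nothing chiral acts on them from outside. It reasoned that the two approaches giving the two configurations at C1 would be mirror images of one another. Mirror-image transition states should have the same electronic energy. The forecaster thought that the unlabelled channel would simply be one of these two mirror-image structures. The two barriers were therefore expected to coincide.

I turn to the saddle points. I need a measure for the bonds: the bond orders are of Wiberg's kind, in the IAO basis and the charges are IAO charges, at B3LYP-D3(BJ)/def2-SVP on the data set's geometries. On the two forming bonds: at the transition state of channel 1, C8-C3 is less advanced than C1-N4. On the breaking bond: C8-C3 is further along than C3-N4 at the transition state of channel 1. I put the same two questions to channel 2. On the forming bonds: at the transition state of channel 2, C1-N4 is further along than C8-C3. On the breaking bond: at the transition state of channel 2, C3-N4 is less advanced than C8-C3. On where the saddle points stand between the two sides: the transition state is central in both channels. Side by side, the two channels are about the same in the mean share of their change in bond order that the three forming and breaking bonds have made, the charge on C3, the charge on N4, the charge on C1, the charge on C8 and the synchronicity, all at the transition state.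

Now the energies, and the convention comes with them: what follows is electronic energy at B3LYP-D3/TZVP in the gas phase wherever nothing else is named, with each barrier counted from the separate reactants, each as the data set optimised it on its own. The energies are the RGD1 data set's own, at B3LYP-D3/TZVP; the set assigned each saddle point to its reaction with a trained classifier and reports no path followed from any of them at a DFT level; bond orders and charges are ours, at B3LYP-D3(BJ)/def2-SVP on the data set's geometries.

I take the two sides of the reaction before the barriers. The calculation gives a reaction energy of -19.7 kcal/mol in electronic energy at B3LYP-D3/TZVP in the gas phase (between the molecules of the two sides, each as the data set optimised it on its own) on channel 1. It gives a reaction energy of -19.7 kcal/mol in electronic energy at B3LYP-D3/TZVP in the gas phase (between the molecules of the two sides, each as the data set optimised it on its own) on channel 2. Set against each other, the reaction energy in electronic energy at B3LYP-D3/TZVP in the gas phase (between the molecules of the two sides, each as the data set optimised it on its own) on channel 1, -19.7 kcal/mol, and that on channel 2, -19.7 kcal/mol, are about the same.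

How high are the two saddle points? On the two barriers: the blind forecast that the two barriers would come out about the same holds: the barrier in electronic energy at B3LYP-D3/TZVP in the gas phase (above the separate reactants, each as the data set optimised it on its own) on channel 1, 53.1 kcal/mol, and that on channel 2, 54.0 kcal/mol, are about the same. For the gap between them the calculation gives that the barrier in electronic energy at B3LYP-D3/TZVP in the gas phase (above the separate reactants, each as the data set optimised it on its own) of channel 2 and that of channel 1 lie 0.9 kcal/mol apart, which counts as about the same. Channel 1 and channel 2 lie too close to rank, and as they are the same reaction, there is no choice between products.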